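We start with what is drawn on the board. In `Clc1ccc([C:1]#[N+:7][S-:8])cc1`, C1 carries a chlorophenyl ring and is tied by a triple bond to N7, which bears a formal positive charge. N7 is joined to S8, which bears a formal negative charge and has no other neighbour. The two ends that have to react are therefore C1, with its ring, and S8, bare. In `c1csc([C:2]#[CH:4])c1`, the triple bond runs between C2 and C4. C2 carries a thiophene ring, and C4 carries a hydrogen.

Each end of one molecule has to find an end of the other, and a five-membered ring with sulfur and nitrogen in it closes. There are two ways to lay the alkyne across. On the substituted carbon at carbon path, C1-C2 forms and S8-C4 forms, and we arrive at `Clc1ccc(-[c:1]2[n:7][s:8][cH:4][c:2]2-c2cccs2)cc1`. There the chlorophenyl ring on C1 and the thiophene ring on C2 stand on neighbouring ring atoms. On the substituted carbon at sulfur path, C1-C4 forms and S8-C2 forms, and we arrive at `Clc1ccc(-[c:1]2[cH:4][c:2](-c3cccs3)[s:8][n:7]2)cc1`. There C4, with its hydrogen, stands between the two ring-bearing carbons.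

Before any number goes up, we can ask what the drawings alone would suggest. The forecaster reasoned that matching frontier orbital coefficients would put S8 onto C2 and C1 onto C4. The forecaster argued that the other orientation would force the two rings side by side as C1-C2 forms. The forecaster expected that the substituted carbon at sulfur path would have the lower barrier, and that the gap would be clear.

For the energies on our board, energies are given in electronic energy at ωB97M-V/def2-TZVP//B3LYP-D3(BJ)/def2-SVP in the gas phase, unless something else is named, and a barrier is counted from the separated molecules. The blind forecast that the substituted carbon at sulfur path would have the lower barrier does not hold: the barrier in electronic energy above the separated molecules at ωB97M-V/def2-TZVP//B3LYP-D3(BJ)/def2-SVP in the gas phase on the substituted carbon at sulfur path, 11.6 kcal/mol, is higher than that on the substituted carbon at carbon path, 9.7 kcal/mol. On the size of the gap between the two, the blind forecast of 2.5 kcal/mol for the gap by which the substituted carbon at sulfur path would lie below the other, both barriers taken in electronic energy above the separated molecules at ωB97M-V/def2-TZVP//B3LYP-D3(BJ)/def2-SVP in the gas phase, came out 4.4 kcal/mol too large.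

Now we go to the saddle point of each path. We also want to know how far the bonds have come, and by bond order is meant the Wiberg bond order in the IAO basis, at B3LYP-D3(BJ)/def2-SVP. In the calculation, the saddle point of the substituted carbon at carbon path shows lengths of 2.43 Å for C1-C2 and 2.49 Å for S8-C4 at the transition state of the substituted carbon at carbon path, and the two forming bonds have made 22% of their change in bond order on average. The same structure has a synchronicity of 0.77 at the transition state of the substituted carbon at carbon path. Turning to the substituted carbon at sulfur path, the optimised saddle point has lengths of 2.26 Å for C1-C4 and 2.89 Å for S8-C2 at the transition state of the substituted carbon at sulfur path, and the two forming bonds have made 17% of their change in bond order on average. There we read a synchronicity of 0.88 at the transition state of the substituted carbon at sulfur path.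

With both structures in front of us, we can set the paths side by side. The barrier in electronic energy above the separated molecules at ωB97M-V/def2-TZVP//B3LYP-D3(BJ)/def2-SVP in the gas phase of the substituted carbon at carbon path lies 1.9 kcal/mol below that of the substituted carbon at sulfur path. Of the two orientations on the board, the substituted carbon at carbon path is favoured over the substituted carbon at sulfur path, of the paths computed.

What separates the two saddle points? We take one question at a time. How far have the forming bonds come? The mean share of their change in bond order that the two forming bonds have made at the transition state of the substituted carbon at sulfur path, 17%, and that at the transition state of the substituted carbon at carbon path, 22%, are about the same. As for the place of the saddle point along the way, the transition state is early in both paths. And the balance between the two forming bonds? The synchronicity at the transition state of the substituted carbon at carbon path, 0.77, is smaller than that at the transition state of the substituted carbon at sulfur path, 0.88.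

We still have the far end of each path to write down, the two products. The reaction energy in electronic energy between the separate, relaxed molecules of the two sides at ωB97M-V/def2-TZVP//B3LYP-D3(BJ)/def2-SVP in the gas phase on the substituted carbon at sulfur path, -87.3 kcal/mol, is lower than that on the substituted carbon at carbon path, -86.1 kcal/mol. One more pair of barriers goes on the board: the barrier in electronic energy above the separated molecules at B3LYP-D3(BJ)/def2-SVP in the gas phase on the substituted carbon at sulfur path, 6.9 kcal/mol, is higher than that on the substituted carbon at carbon path, 5.6 kcal/mol.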